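Note to self: start at the reactant end of the path, where every bond is still as drawn and the ring is whole. The labelled step: `COC(=O)O[C:9]1=[C:3](OC)[CH2:5][N:2]=[N:6][CH2:4]1>>COC(=O)O[C:9]([C:3](OC)=[CH2:5])=[CH2:4].[N:2]#[N:6]`. The step drawn here, read from left to right, is a retro-Diels-Alder loss of dinitrogen from a 3,6-dihydropyridazine to a diene.

Take the reactant first, `COC(=O)O[C:9]1=[C:3](OC)[CH2:5][N:2]=[N:6][CH2:4]1`. It is a six-membered ring of four carbons and two nitrogens. Going round it: C9 is double-bonded to C3, C3 is singly bonded to the methylene carbon C5, C5 to N2, N2 is double-bonded to N6, N6 is singly bonded to the methylene carbon C4, and C4 closes back onto C9. The substituents are easy to miss in the labelled string, so spell them out. C9 carries a methyl carbonate group, attached through an oxygen. C3 carries a methoxy group, also attached through an oxygen. Those two groups are the only ones on the ring, and they stand on neighbouring carbons. C4 and C5 each carry two hydrogens, and N2 and N6 carry nothing beyond their ring bonds.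

The two sides of the ring differ as drawn. C5 is the neighbour of the methoxy-bearing C3, and C4 is the neighbour of the carbonate-bearing C9.

Now the bond changes. Two bonds break: C5-N2 on the methoxy side and C4-N6 on the carbonate side. Those two breaks take the pair N2 and N6 out of the ring as a separate molecule, dinitrogen, `[N:2]#[N:6]`. N6-N2 rises to a triple bond. The four carbons stay in one open chain, in the order C5, C3, C9, C4. C5-C3 rises to a double bond. C9-C4 rises to a double bond. C3-C9 drops to a single bond. Every ring atom therefore has a bond that changes.

What remains is the diene `[CH2:5]=[C:3](OC)[C:9](=[CH2:4])OC(=O)OC`. Its two methylene ends are C5 and C4, and its two inner carbons are C3 and C9. The methoxy group is still on C3 and the methyl carbonate group is still on C9, and the bonds to both groups stay off the list of changes.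

A bond's progress is the share made of its change in Wiberg bond order from end to end of the path; the energies, electronic, in the gas phase, at B3LYP-D3(BJ)/def2-SVP, count from the minimum at the reactant end of the path. The barrier comes to 9.0 kcal/mol, the reaction energy to -38.9 kcal/mol. The saddle point in numbers: C5-N2 1.84 Å (bond order 0.60) and C4-N6 1.76 Å (bond order 0.65). On the mean the two breaking bonds have come 35% of their way at the saddle point; the 274 steps of its class computed alike show a median of 38%, eight of ten between 35% and 41%: this step lies at the lower edge of that span, within a point of its end. Halved at the median of their reaction energies, -31.5 kcal/mol, these steps show a median of 38% at the saddle points of the more downhill half and of 39% in the other half: within a point of each other: in this class the two halves do not part; this step is of the more downhill half. Three classes, computed alike and ordered by their median reaction energies, each with that median and, behind it, the median of how far the bonds have come at its saddle points: this step's own class, 274 steps: -31.5 kcal/mol, 38%; 90 steps of the kind a [3,3]-sigmatropic rearrangement of an allylic imidate to an amide (the Overman type): -19.1 kcal/mol, 45%; 128 steps of the kind a loss of dihydrogen from a five-membered ring (a 1,4-elimination across the ring): +10.1 kcal/mol, 47%. Eight of ten or more of the steps of this step's class keep within 3 points of its median; allow for as much on a next step of the class.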